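`C[N+:2](=[CH2:8])[N-:5]C(=O)C(F)(F)F.COC(=O)OC[C:7]#[CH:6]>>COC(=O)OC[C:7]1=[CH:6][CH2:8][N:2](C)[N:5]1C(=O)C(F)(F)F`

`C[N+:2](=[CH2:8])[N-:5]C(=O)C(F)(F)F.FC(F)(F)C[C:7]#[CH:6]>>C[N:2]1[CH2:8][CH:6]=[C:7](CC(F)(F)F)[N:5]1C(=O)C(F)(F)F`

Read from left to right, both reactions drawn here are of one class: each is a 1,3-dipolar cycloaddition of an azomethine imine to an alkyne.

Same in both members: the azomethine imine and what happens to it. Its reacting chain runs C8, N2, N5. C8 is a terminal methylene, double-bonded to N2. N2 bears a methyl group and the formal plus charge. N5 bears the formal minus charge and a trifluoroacetyl group. The other partner is a terminal alkyne in each member: C6 is the end carbon with its hydrogen, C7 the inner carbon with the substituent.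

Two bonds form: C8-C6 and N5-C7. Nothing is drawn as breaking, and the nitrogen-nitrogen bond stays in place. C8-N2 drops to a single bond, and C6-C7 goes from a triple to a double bond. The formal charges are gone in the product.

The one change is on the alkyne. In the methoxycarbonyloxy member, C7 carries a methylene that holds the methoxycarbonyloxy group through its oxygen. In the trifluoromethyl member, C7 carries a methylene that holds the trifluoromethyl group. In each member the methylene stands next to C7, and the varied group sits on that methylene, one atom removed from the reacting atoms.

Each product is a neutral five-membered ring with two neighbouring nitrogens. Its ring double bond joins C6 and C7, N5 keeps the trifluoroacetyl group and N2 keeps the methyl group.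

The barriers are given in electronic energy, in the gas phase; both members' barriers are counted from the separated molecules; a gap is called only where it is larger than 1.0 kcal/mol; the geometries come from B3LYP-D3(BJ)/def2-SVP for both levels.

For the methoxycarbonyloxy member the barrier at B3LYP-D3(BJ)/def2-SVP is 6.2 kcal/mol, for the trifluoromethyl member it is 7.8 kcal/mol, a gap of 1.6 kcal/mol with the methoxycarbonyloxy member as the lower.

The methoxycarbonyloxy member comes to a barrier of 12.6 kcal/mol at B3LYP-D3(BJ)/def2-TZVP, the trifluoromethyl member to one of 13.0 kcal/mol; with 0.4 kcal/mol between the two, the barriers are too close to call.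

Set against B3LYP-D3(BJ)/def2-SVP, B3LYP-D3(BJ)/def2-TZVP moves the methoxycarbonyloxy member's barrier by +6.4 kcal/mol and the trifluoromethyl member's by +5.2 kcal/mol: the gap (the trifluoromethyl member's barrier less the methoxycarbonyloxy member's) goes from +1.6 kcal/mol to +0.4 kcal/mol and so moves by 1.2 kcal/mol.

For the 150 pairs counted in this class, which 171 reactions make up, a barrier's move has a median size of 4.1 kcal/mol, a gap's move one of 0.2 kcal/mol, and eight of ten gaps move by no more than 0.7 kcal/mol; taken over the 104 pairs whose gap is called at B3LYP-D3(BJ)/def2-SVP: the same order at B3LYP-D3(BJ)/def2-TZVP in 94, the other order in 1, too close to call in 9; this pair is one of those counted.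

Turning to a further pair of the class, the gap at B3LYP-D3(BJ)/def2-SVP stands for the gap at B3LYP-D3(BJ)/def2-TZVP, give or take 0.7 kcal/mol in eight cases of ten; against a gap's 0.2 kcal/mol, a barrier's own median move is 4.1 kcal/mol: twice as much or more; what is counted is what the change of level does to a pair's gap, not the error of either level.

For this pair the gap's move is 1.2 kcal/mol: beyond the 0.7 kcal/mol that covers eight cases of ten; the pair's order, called at B3LYP-D3(BJ)/def2-SVP, comes too close to call at B3LYP-D3(BJ)/def2-TZVP.

How often such an estimate holds was counted on some computed cases of the class; for further cases it may hold less often.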